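`C[SiH:5](C)[CH2:3]/[CH:2]=[CH:1]/c1cc(F)cc(F)c1`

Si5-C1 is the bond to be made and Si5-C3 the bond to be broken in `C[SiH:5](C)[CH2:3]/[CH:2]=[CH:1]/c1cc(F)cc(F)c1>>C[SiH:5](C)[C@H:1](c1cc(F)cc(F)c1)[CH:2]=[CH2:3]`. As drawn, from left to right, this step is a 1,3-silyl shift of an allylsilane. In the reactant, the silicon atom Si5 carries two methyl groups and one hydrogen, and its fourth bond goes to C3, a methylene carbon. C3 is joined to C2 by a single bond, and C2 is joined to C1 by a double bond. C2 and C1 each bear one hydrogen. Across that double bond, C3 and the aryl group stand trans as drawn. The aryl group on C1 is a phenyl ring with two fluorine atoms, each meta to the ring carbon bonded to C1. The silicon group and the aryl group thus stand at opposite ends of the three-carbon chain.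

Si5-C1 forms, joining silicon to the carbon that bears the aryl group. Si5-C3 breaks, and C3 parts from silicon. C3-C2 rises to a double bond, and C2-C1 drops to a single bond. Every hydrogen stays on its atom: C1 and C2 keep one each, C3 keeps two, and Si5 keeps its own. The two methyl groups remain on silicon, and the aryl group remains on C1 with both fluorine atoms in place.

What is new in the product is a stereocentre at C1, which now bears hydrogen, the aryl group, the silicon group and C2, and a terminal vinyl group made up of C2 and C3. The reactant has no stereocentre, and the product is drawn as a single enantiomer.

B3LYP-D3(BJ)/def2-SVP, gas phase, for energies, geometries and harmonic frequencies alike; in this class one molecule passes through the saddle point, and both barriers count from the reactant at its lowest located minimum. Zero-point energy is what a molecule's vibrations keep at absolute zero; a barrier takes in its change from starting point to saddle point. In electronic energy 47.5 kcal/mol, with zero-point energy 46.2 kcal/mol: this reaction's correction comes to -1.3 kcal/mol. Four in five of 145 counted reactions of the class show a correction from -1.3 kcal/mol to -0.9 kcal/mol, median -1.1 kcal/mol. What to try on a further reaction of the class: take off 1.1 kcal/mol, allow a margin of 0.2 kcal/mol; at least four cases in five stayed inside that. Here: 47.5 kcal/mol less 1.1 kcal/mol leaves 46.4 kcal/mol, against 46.2 kcal/mol computed: 0.2 kcal/mol apart, inside the margin.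

How often such an estimate holds was counted on some computed cases of the class; for further cases it may hold less often.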